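Here is the step on our board: `O=S(=O)(c1ccccc1)/[CH:2]=[CH:1]/[CH:5]=[CH2:9].FC[CH:3]=[O:8]>>O=S(=O)(c1ccccc1)[C@@H:2]1[CH:1]=[CH:5][CH2:9][O:8][C@H:3]1CF`.

Two bonds have to be made, C2-C3 and C9-O8. C3-O8 drops to a single bond, and C2-C1 and C5-C9 each drop to a single bond as well, while C1-C5 rises to a double bond. In the drawing, no atom loses a neighbour: the two new bonds are all the change in connectivity. As drawn, from left to right, this step is a hetero-Diels-Alder reaction of a diene with a heterodienophile.

Let us read the product. C2 keeps the phenylsulfonyl group, C3 keeps the fluoromethyl group, and these two carbons are now neighbours. C2, C1, C5, C9, O8 and C3 close a six-membered ring, which holds one oxygen and has its double bond between C1 and C5.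

Our structures come from one optimisation: the saddle point and the minima on both sides are optimised at B3LYP-D3(BJ)/def2-SVP in gas phase. At the saddle point, the reacting atoms form a ring of six atoms, and the shape is exo. Every other level on our board is a single point on those structures. So we have three questions. How high is the saddle point above the two separated molecules? What does each of the other levels give for it? And how far does each of those numbers lie from the one at the level of the optimisation?

One convention for the whole board: unless the sentence names something else, read every energy as electronic energy at B3LYP-D3(BJ)/def2-SVP in the gas phase and every barrier as measured from the separated molecules. The calculation gives the optimised saddle point a barrier that comes to 12.1 kcal/mol above the separated molecules, in electronic energy at B3LYP-D3(BJ)/def2-SVP in the gas phase. We begin the single points with a barrier that comes to 22.9 kcal/mol above the separated molecules, in electronic energy at B3LYP/6-31G(d)//B3LYP-D3(BJ)/def2-SVP in the gas phase. The next single point yields a barrier that comes to 15.9 kcal/mol above the separated molecules, in electronic energy at M06-2X/6-31G(d)//B3LYP-D3(BJ)/def2-SVP in the gas phase. Then we write down a barrier that comes to 21.4 kcal/mol above the separated molecules, in electronic energy at ωB97X-D/6-311+G(d,p)//B3LYP-D3(BJ)/def2-SVP in the gas phase. The remaining single point shows a barrier that comes to 24.0 kcal/mol above the separated molecules, in electronic energy at ωB97X-D/def2-TZVP//B3LYP-D3(BJ)/def2-SVP in the gas phase.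

Now the two ends of the path: how much energy separates the reactants from the product? For the optimised minima, we find a -34.1 kcal/mol reaction energy between the separate, relaxed molecules of the two sides, in electronic energy at B3LYP-D3(BJ)/def2-SVP in the gas phase. Our series of single points opens with a -20.6 kcal/mol reaction energy between the separate, relaxed molecules of the two sides, in electronic energy at B3LYP/6-31G(d)//B3LYP-D3(BJ)/def2-SVP in the gas phase. Beside it we put a -38.1 kcal/mol reaction energy between the separate, relaxed molecules of the two sides, in electronic energy at M06-2X/6-31G(d)//B3LYP-D3(BJ)/def2-SVP in the gas phase. The next entry is a -31.5 kcal/mol reaction energy between the separate, relaxed molecules of the two sides, in electronic energy at ωB97X-D/6-311+G(d,p)//B3LYP-D3(BJ)/def2-SVP in the gas phase. We close this column with a -28.6 kcal/mol reaction energy between the separate, relaxed molecules of the two sides, in electronic energy at ωB97X-D/def2-TZVP//B3LYP-D3(BJ)/def2-SVP in the gas phase.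

Back to the saddle point, and to our third question, taking the single points in the same order as before. With B3LYP-D3(BJ)/def2-SVP as the reference, B3LYP/6-31G(d)//B3LYP-D3(BJ)/def2-SVP gives a barrier, counted from the separated molecules, that is 10.8 kcal/mol higher, in electronic energy in the gas phase. Moving along the board, with B3LYP-D3(BJ)/def2-SVP as the reference, M06-2X/6-31G(d)//B3LYP-D3(BJ)/def2-SVP gives a barrier, counted from the separated molecules, that is 3.8 kcal/mol higher, in electronic energy in the gas phase. For the next entry, with B3LYP-D3(BJ)/def2-SVP as the reference, ωB97X-D/6-311+G(d,p)//B3LYP-D3(BJ)/def2-SVP gives a barrier, counted from the separated molecules, that is 9.3 kcal/mol higher, in electronic energy in the gas phase. And at the end of the row, with B3LYP-D3(BJ)/def2-SVP as the reference, ωB97X-D/def2-TZVP//B3LYP-D3(BJ)/def2-SVP gives a barrier, counted from the separated molecules, that is 11.9 kcal/mol higher, in electronic energy in the gas phase.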